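Which groups sit on the reacting atoms? Read them off the drawing with me: `C/[N+:8]([CH2-:2])=[CH:1]\c1ccccc1.Cl[C:6]#[CH:7]>>C[N:8]1[CH2:2][CH:7]=[C:6](Cl)[C@@H:1]1c1ccccc1`. As drawn, from left to right, this step is a 1,3-dipolar cycloaddition of an azomethine ylide to an alkyne. On the left you have the ylide. C1 carries a phenyl group and one hydrogen, C2 is a methylene end with the formal negative charge, and N8 stands between them, carrying a methyl group and the formal positive charge. C1-N8 is drawn as a double bond. The partner is an alkyne: C6 carries a chlorine atom, C7 carries a hydrogen, and a triple bond joins the two. What stands on the right? One neutral molecule, built on a ring of five atoms with one nitrogen in it. Which bonds are new there? Two bonds form, C1-C6 and C2-C7, each joining a carbon of the ylide to a carbon of the alkyne. Which are gone? No bond breaks outright: C1-N8 drops to a single bond, and C6-C7 drops to a double bond. And what marks the reacting atoms in the product? C1 is drawn as a stereocentre, and C6, with its chlorine, is bonded directly to it. Both levels are run on one set of geometries, from B3LYP-D3(BJ)/def2-SVP; all energies are electronic energies in the gas phase; by reaction energy is meant the difference between the separate, relaxed molecules of the two sides. At M06-2X/def2-TZVP this step's reaction energy is -89.6 kcal/mol; at ωB97M-V/def2-TZVP it is -96.9 kcal/mol: a shift of -7.3 kcal/mol. For this class (482 counted steps), the median shift is -5.5 kcal/mol, with eight of ten between -6.7 kcal/mol and -4.3 kcal/mol; among those counted, this step lies under that span. As to a further step of the class, its reaction energy at M06-2X/def2-TZVP less 5.5 kcal/mol stands for the one at ωB97M-V/def2-TZVP, give or take 1.2 kcal/mol, as far as that span reaches from the median; the margin tells how well the one level can stand in for the other in this class, not how accurate either is. For this step the rule yields -89.6 kcal/mol less 5.5 kcal/mol, that is -95.1 kcal/mol, where ωB97M-V/def2-TZVP gives -96.9 kcal/mol, a gap of 1.8 kcal/mol, outside the margin.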